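`O=C(C(F)(F)F)[C@H:9]1[CH:8]=[CH:4][CH2:6][N:3]=[N:1]1>>O=C(C(F)(F)F)/[CH:9]=[CH:8]\[CH:4]=[CH2:6].[N:3]#[N:1]`

`c1cc([C@@H:9]2[CH:8]=[CH:4][CH2:6][N:3]=[N:1]2)co1>>c1cc(/[CH:9]=[CH:8]\[CH:4]=[CH2:6])co1.[N:1]#[N:3]`

Each of the two reactions drawn here, read from left to right, is a retro-Diels-Alder loss of dinitrogen from a 3,6-dihydropyridazine to a diene.

The two structures differ in one group, the one on C9: a trifluoroacetyl group in the trifluoroacetyl member and a 3-furyl group in the 3-furyl member. In the trifluoroacetyl member, C9 is bonded to a carbonyl carbon that also carries a trifluoromethyl group. In the 3-furyl member, C9 is bonded to a carbon of a furan ring, and that ring carbon has no bond to the furan oxygen. Each reactant contains a six-membered ring of four carbons and two nitrogens, running C9, C8, C4, C6, N3, N1 and closing back on C9. This ring has its double bonds at C8-C4 and N3-N1, and C6 is a methylene carbon. In both members two bonds break, C9-N1 and C6-N3, and none forms. C9-C8 rises to a double bond, C4-C6 rises to a double bond, N3-N1 rises to a triple bond, and C8-C4 drops to a single bond. The varied group therefore sits directly on an atom that gives up a bond to nitrogen. The bonds inside the group stay as drawn. N3 and N1 leave as dinitrogen, and the second product is an open-chain diene running from C9 to the methylene end C6, with the varied group on C9.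

The level B3LYP-D3(BJ)/def2-SVP and the gas phase hold for every barrier here; no lower barrier is named where the two lie within 1.0 kcal/mol; the geometries come from B3LYP-D3(BJ)/def2-SVP for both kinds of energy, the harmonic frequencies from the same level; both members' barriers are counted from the reactant at its lowest located minimum; a free energy here means 298.15 K and an ideal gas at 1 atm for every molecule.

The trifluoroacetyl member comes to a barrier of 5.2 kcal/mol in electronic energy, the 3-furyl member to one of 8.5 kcal/mol; between the two lies a gap of 3.3 kcal/mol, the trifluoroacetyl member being the lower.

The barriers in free energy are 3.7 kcal/mol for the trifluoroacetyl member and 6.9 kcal/mol for the 3-furyl member: the trifluoroacetyl member has the lower one, by 3.2 kcal/mol.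

Between electronic energy and free energy the two barriers move by -1.5 kcal/mol (the trifluoroacetyl member) and -1.6 kcal/mol (the 3-furyl member); the 3-furyl member's barrier less the trifluoroacetyl member's makes a gap of +3.3 kcal/mol before the change and of +3.2 kcal/mol after, a move of 0.1 kcal/mol.

Across 315 counted pairs of 253 reactions in this class, barriers move by 1.8 kcal/mol in the median, gaps by 0.4 kcal/mol, each taken without its sign; in eight of ten pairs the gap moves by 0.7 kcal/mol at most; 144 of the pairs have a gap that is called in electronic energy: in free energy the order is kept in 120 of these, turned round in none and too close to call in 24; the count holds this pair too.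

Should a further pair of this class come up, what the gap is in electronic energy serves as the estimate in free energy, and 0.7 kcal/mol is what eight of ten keep within; the barriers themselves move at least twice as far: 1.8 kcal/mol in the median against 0.4 kcal/mol; these numbers are on the change of the kind of energy alone, not on how true the harmonic treatment is.

Here the gap moves by 0.1 kcal/mol and so lies within the 0.7 kcal/mol that eight of ten keep; the trifluoroacetyl member has the lower barrier in electronic energy and in free energy alike: the order holds.

How often such an estimate holds was counted on some computed cases of the class; for further cases it may hold less often.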